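Bonds to make and break in `C[Si](C)(C)O[C:5]1=[C:2](C)[CH2:10][CH:9]=[CH:11][CH2:7]1>>C[Si](C)(C)O[c:5]1[c:2](C)[cH:10][cH:9][cH:11][cH:7]1.[H][H]`: H7-H10 forms, H7-C7 and C10-H10 break. The step drawn here, read from left to right, is a loss of dihydrogen from a cyclohexa-1,4-diene to an arene. Now the reactant, for my own later reference. It is a six-membered carbon ring running C5, C2, C10, C9, C11, C7, and its two double bonds are C5-C2 and C9-C11. C5 carries the trimethylsilyloxy group through its oxygen, and C2 carries a methyl group. C7 and C10 are the ring carbons with two hydrogens each: H7 is one of the pair on C7, H10 one of the pair on C10. C7 is bonded to the oxygen-bearing C5, and C10 to the methyl-bearing C2. H7 leaves C7, H10 leaves C10, and the two hydrogens depart as one molecule, `[H][H]`. The other product, `C[c:2]1[cH:10][cH:9][cH:11][cH:7][c:5]1O[Si](C)(C)C`, is a benzene ring with the methyl and trimethylsilyloxy groups on neighbouring carbons, C2 and C5. C7-C5, C7-C11, C2-C10 and C10-C9 are single bonds in the reactant, and they become arene ring bonds, as do C5-C2 and C9-C11. The zero of every barrier is the reactant at its lowest located minimum; every barrier here is an electronic energy at B3LYP-D3(BJ)/def2-SVP; every structure stays as optimised in the gas phase; a solvent model changes the energy alone. This step's barrier is 47.5 kcal/mol in the gas phase and 47.4 kcal/mol in a conductor-like polarizable continuum model of toluene; that makes a shift of -0.1 kcal/mol. In the class as counted, 117 steps, the shift of the barrier has -0.2 kcal/mol as its median and -0.3 kcal/mol to -0.1 kcal/mol as the span of eight in ten; this step, itself counted, lies at the upper edge of that span. With a further step of the class in view, the barrier in the conductor-like model of toluene is estimated as the one in the gas phase less 0.2 kcal/mol, plus or minus 0.1 kcal/mol (so far does the span reach from its median); the margin takes up the spread of the shift: how near a continuum model comes to a real solvent is another matter. This step's barrier by the rule is 47.5 kcal/mol less 0.2 kcal/mol, which is 47.3 kcal/mol; the barrier computed in the conductor-like model of toluene is 47.4 kcal/mol, a distance of 0.1 kcal/mol, inside the margin; with nothing taken off the gap would be the same, 0.1 kcal/mol.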